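Formyl member: `C[c:9]1[n:8][n:6][n:1](-c2ccccc2C=O)[n:5]1>>C[C:9]#[N+:5][N-:1]c1ccccc1C=O.[N:8]#[N:6]`

Nitro member: `C[c:9]1[n:8][n:6][n:1](-c2ccccc2[N+](=O)[O-])[n:5]1>>C[C:9]#[N+:5][N-:1]c1ccccc1[N+](=O)[O-].[N:8]#[N:6]`

One class holds both reactions shown: taken from left to right as drawn, either one is a loss of dinitrogen from a 2-substituted tetrazole to a nitrile imine.

Same in both: a five-membered ring of C9, N8, N6, N1 and N5, four nitrogens and one carbon, with a methyl group on C9 and a benzene ring on N1. That is the whole left-hand side, one molecule per reaction. The right-hand side has two molecules in each case. One is dinitrogen, made of N8 and N6. The other is an open chain: the methyl group on C9, then N5, then N1, with the benzene ring still on N1. The drawing puts a formal plus charge on N5 and a formal minus charge on N1. Two ring bonds are gone, the same two in both reactions: C9-N8 breaks and N1-N6 breaks. No new bond joins two atoms that were apart on the left-hand side. C9-N5 is drawn as a triple bond on the right-hand side, and N6-N8 is too. Now the one change between the members: the formyl member has a formyl group where the nitro member has a nitro group. In each, the group stands on the benzene ring, on the carbon next to the ring carbon bonded to N1. It stands on no atom whose bonds change and next to none: two ring carbons lie between the group and N1. The group has that same position on the left-hand side and on the right-hand side.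

Structures are not part of the comparison: reactants and products are the gas-phase ones in both media; neither the kind of energy nor the level changes: each number is an electronic reaction energy at B3LYP-D3(BJ)/def2-SVP; lower means more negative or less positive, and a lower member is named only where the two differ by more than 1.0 kcal/mol; either member's reaction energy is a difference between the separate, relaxed molecules of the two sides: right-hand side less left-hand side.

Taken in the gas phase, the reaction energy is 16.2 kcal/mol in the formyl member's case and 13.7 kcal/mol in the nitro member's: the nitro member is lower in reaction energy by 2.5 kcal/mol.

In a conductor-like polarizable continuum model of acetonitrile the formyl member shows a reaction energy of 14.6 kcal/mol, the nitro member one of 15.1 kcal/mol; neither is named as the lower, since 0.5 kcal/mol is too close to call.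

The difference, the nitro member's reaction energy less the formyl member's, is what a formal exchange would cost or give: the nitro member's reaction forwards together with the formyl member's backwards.

The shifts from the gas phase to the conductor-like model of acetonitrile are -1.6 kcal/mol (the formyl member) and +1.4 kcal/mol (the nitro member); the difference reads -2.5 kcal/mol in the gas phase and +0.5 kcal/mol in the conductor-like model of acetonitrile and so changes by 3.0 kcal/mol.

The count for this class covers 46 pairs built from 46 reactions: signs aside, the median is 2.2 kcal/mol for a reaction energy's shift and 0.6 kcal/mol for a difference's change, and 1.6 kcal/mol bounds the change in eight pairs out of ten; ranking is possible in the gas phase for 29 pairs: in the conductor-like model of acetonitrile the ranking comes out the same in 23, opposite in none, too close to call in 6; that count includes this pair.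

For a pair of the class that was not counted, no correction is applied: the difference in the gas phase is taken over in the conductor-like model of acetonitrile, and eight times out of ten that misses by 1.6 kcal/mol or less; of the 29 ranked pairs the ranking survives in 23; the 0.6 kcal/mol of a difference compares with 2.2 kcal/mol for a reaction energy on its own: at least double; whether the continuum model is right in itself, these counts do not say.

This pair: a change of 3.0 kcal/mol in the difference, outside the 1.6 kcal/mol that covers eight pairs in ten; and a ranking is possible in the gas phase (the nitro member lower) but not in the conductor-like model of acetonitrile.

How often such an estimate holds was counted on some computed cases of the class; for further cases it may hold less often.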